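How does this step run, bond by bond, and how high is its barrier: `[O-][N+:2]([O-])=[C:4]1CCCC1.C1CC1[CH:9]=[O:6]>>O=[N+:2]([O-])[C:4]1([C@H:9](C2CC2)[O-:6])CCCC1`?

Begin with the bonds. C4-C9 forms, and it is the one new bond in the drawing. C4-N2 drops to a single bond, and C9-O6 drops to a single bond as well, while one bond from N2 to oxygen rises to a double bond.

As drawn, from left to right, this step is an addition of a nitronate to an aldehyde, the carbon-carbon step of the Henry reaction.

Partner A is `[O-][N+:2]([O-])=[C:4]1CCCC1`, which bears N2 and C4, and partner B is `[O:6]=[CH:9]C1CC1`, which bears O6 and C9.

Now look at what sits on the reacting atoms. Partner A carries a five-membered carbon ring, and partner B carries a three-membered carbon ring. C4 stands in the ring of partner A and carries N2, which in turn carries two oxygens. C9 carries one hydrogen, O6 and the ring of partner B. In the product, C4 carries N2, C9 and its two ring neighbours, and a negative charge is drawn on O6.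

Which partner has the electrons to offer for the new bond? Compare the two possible orbital pairings: the gap from the HOMO of partner A to the LUMO of partner B at B3LYP-D3(BJ)/ma-def2-SVP (with p functions on hydrogen), 3.7 eV, is smaller than the gap from the HOMO of partner B to the LUMO of partner A at B3LYP-D3(BJ)/ma-def2-SVP (with p functions on hydrogen), 7.7 eV.

Now to the transition state. How long is the new bond there, and how far have the three bonds C4-C9, C4-N2 and C9-O6 moved? By bond order is meant the Wiberg bond order in the IAO basis, at B3LYP-D3(BJ)/ma-def2-SVP (with p functions on hydrogen). The optimised structure has C4-C9 at 1.91 Å at the transition state, and next along the path comes C4-C9 at 1.67 Å at the product end of the path. Three bond orders describe the saddle point: a bond order of 0.53 for C4-C9 at the transition state, a bond order of 1.10 for C4-N2 and a bond order of 1.38 for C9-O6. C4-C9 stands at 67% of its change in bond order, and the saddle point is late. The path has a single stage.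

What does it cost to bring both partners into that shape? For the energies, the level is PBE0-D3(BJ)/def2-TZVP//B3LYP-D3(BJ)/ma-def2-SVP (with p functions on hydrogen) in a conductor-like polarizable continuum model of dimethyl sulfoxide, the energies are given in electronic energy and a barrier is counted from the separated molecules, unless something else is named; the geometries were optimised in that medium too. The electronic distortion energy of partner B at B3LYP-D3(BJ)/ma-def2-SVP (with p functions on hydrogen) in a conductor-like polarizable continuum model of dimethyl sulfoxide, 18.7 kcal/mol, is larger than that of partner A, 12.4 kcal/mol. Against that cost stands an electronic interaction energy of -25.4 kcal/mol between the two distorted partners at the transition state at B3LYP-D3(BJ)/ma-def2-SVP (with p functions on hydrogen) in a conductor-like polarizable continuum model of dimethyl sulfoxide.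

How high, then, is the barrier? Level after level on the same structures (the saddle point and the minima on both sides, from B3LYP-D3(BJ)/ma-def2-SVP (with p functions on hydrogen)), the barrier in electronic energy above the separated molecules in a conductor-like polarizable continuum model of dimethyl sulfoxide reads 5.7 kcal/mol at B3LYP-D3(BJ)/ma-def2-SVP (with p functions on hydrogen), 5.5 kcal/mol at M06-2X/def2-TZVP, 4.4 kcal/mol at ωB97M-V/def2-TZVP, 6.2 kcal/mol at ωB97X-D/def2-TZVP and 2.3 kcal/mol at PBE0-D3(BJ)/def2-TZVP.

And where does the step end? The calculation arrives at a reaction energy of -0.1 kcal/mol between the separate, relaxed molecules of the two sides, in electronic energy at PBE0-D3(BJ)/def2-TZVP//B3LYP-D3(BJ)/ma-def2-SVP (with p functions on hydrogen) in a conductor-like polarizable continuum model of dimethyl sulfoxide.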